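`F[C@@H:6]1[CH:2]=[CH:9][S:4]1`

Bonds S4-C6, S4-C9, C2-C6 and C9-C2 are the ones to watch in `F[C@@H:6]1[CH:2]=[CH:9][S:4]1>>F/[CH:6]=[CH:2]/[CH:9]=[S:4]`. As drawn, from left to right, this step is a four-electron ring opening of a 2H-thiete. The reactant is a four-membered ring of one sulfur and three carbons, with S4 joined to C6 and C9 and a double bond between C9 and C2. C6 is the ring's saturated carbon and a stereocentre, bearing the fluorine and a hydrogen; C2 and C9 bear one hydrogen each. S4-C6 breaks, and the ring opens. C9-C2 drops to a single bond, while C2-C6 and S4-C9 each rise to a double bond. The product is an open chain: C6 bears the fluorine at one end, drawn across the new C2-C6 double bond from C9, and S4 stands at the other end, bonded to C9 alone. Gas phase, electronic energies, barriers from the reactant at its lowest located minimum; the geometries come from B3LYP-D3(BJ)/def2-SVP. 14.4 kcal/mol at B3LYP/def2-SVP, 14.3 kcal/mol at B3LYP-D3(BJ)/def2-SVP: this step's barrier moves by -0.1 kcal/mol between the two. In its class the 106 steps computed alike have a median move of +0.2 kcal/mol; eight of ten are found in the span from -0.5 kcal/mol to +0.7 kcal/mol: this step lies inside that span. The class's median move is small, +0.2 kcal/mol, so it is the allowance that counts; for a next step computed alike, put the B3LYP-D3(BJ)/def2-SVP barrier at the B3LYP/def2-SVP barrier plus the class's median, allowance 0.7 kcal/mol: among the steps counted the allowance covered eight of ten or more. Taken as it is, this step's barrier at B3LYP/def2-SVP misses the one at B3LYP-D3(BJ)/def2-SVP by 0.1 kcal/mol; once the median is added the distance is 0.3 kcal/mol (the sum: 14.6 kcal/mol): within the allowance; on this step the median added makes the miss larger, not smaller. This step belongs to the 106 steps counted.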